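`Cl[C:7]#[N+:3][N-:8]c1ccccc1.FC(F)(F)C[C:1]#[CH:6]>>FC(F)(F)C[c:1]1[c:7](Cl)[n:3][n:8](-c2ccccc2)[cH:6]1`

`Cl[C:7]#[N+:3][N-:8]c1ccccc1.COC(=O)OC[C:1]#[CH:6]>>COC(=O)OC[c:1]1[c:7](Cl)[n:3][n:8](-c2ccccc2)[cH:6]1`

Taken from left to right as drawn, the one reaction is a 1,3-dipolar cycloaddition of a nitrile imine to an alkyne and so is the other.

The trifluoromethyl member and the methoxycarbonyloxy member share one molecule on the left-hand side: a nitrile imine with chlorine on C7, a phenyl ring on N8, a positive formal charge on N3 and a negative formal charge on N8. Its partner on that side is a terminal alkyne, in which C6 carries hydrogen and C1 carries a methylene group. The right-hand side is a single molecule, built on a five-membered ring of C1, C7, N3, N8 and C6. It has two bonds that the left-hand side lacks: C7-C1 and N8-C6. As drawn, no pair of bonded atoms comes apart. What is gone are the triple bonds C7-N3 and C1-C6, whose atoms are joined by ring bonds on the right-hand side, and the two formal charges. The changed group hangs on the methylene carbon. In the trifluoromethyl member it is a trifluoromethyl group, bonded through its carbon. In the methoxycarbonyloxy member it is a methoxycarbonyloxy group, bonded through an oxygen. On the left-hand side, the methylene carbon stands between this group and the alkyne carbon C1. On the right-hand side, it stands between this group and the ring carbon C1. The group therefore sits one carbon away from C1 on both sides.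

The same structures, those optimised at B3LYP-D3(BJ)/def2-SVP, are used at both levels; the four reaction energies are electronic energies, computed for the gas phase; both reaction energies are defined alike: the difference between the separate, relaxed molecules of the two sides, with the left-hand side subtracted; a difference of 1.0 kcal/mol or less is too close to call; above that, the lower reaction energy is the more negative or less positive one.

Taken at B3LYP-D3(BJ)/def2-SVP, the reaction energy is -115.8 kcal/mol in the trifluoromethyl member's case and -118.2 kcal/mol in the methoxycarbonyloxy member's; the methoxycarbonyloxy member's reaction energy is the lower of the two, by 2.4 kcal/mol.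

At ωB97M-V/def2-TZVP the trifluoromethyl member shows a reaction energy of -118.4 kcal/mol, the methoxycarbonyloxy member one of -120.7 kcal/mol; the methoxycarbonyloxy member's reaction energy is the lower of the two, by 2.3 kcal/mol.

On paper, the methoxycarbonyloxy member's reaction forwards and the trifluoromethyl member's backwards add up to an exchange, whose energy is the methoxycarbonyloxy member's reaction energy less the trifluoromethyl member's.

The shifts from B3LYP-D3(BJ)/def2-SVP to ωB97M-V/def2-TZVP are -2.6 kcal/mol (the trifluoromethyl member) and -2.5 kcal/mol (the methoxycarbonyloxy member); the difference was -2.4 kcal/mol and becomes -2.3 kcal/mol: a change of 0.1 kcal/mol.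

For 114 pairs from 136 reactions of the class, a reaction energy shifts by 2.5 kcal/mol in the median, a difference by 0.4 kcal/mol (sizes only); eight in ten differences change by 1.1 kcal/mol at most; of 87 pairs with a lower member at B3LYP-D3(BJ)/def2-SVP, that member is still the lower at ωB97M-V/def2-TZVP in 83, the other one in none, and the call is too close in 4; this pair is part of that count.

Given a further pair from this class, the difference at ωB97M-V/def2-TZVP can be put equal to the one at B3LYP-D3(BJ)/def2-SVP, a rule that is off by 1.1 kcal/mol or less eight times out of ten; of the 87 ranked pairs the ranking survives in 83; single reaction energies are shifted at least twice as much, 2.5 kcal/mol against 0.4 kcal/mol in the median; the accuracy of either level is not what these counts test.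

This pair's own difference changes by 0.1 kcal/mol between the two settings, within the rule's 1.1 kcal/mol; the ranking is the same both times: the methoxycarbonyloxy member lies lower at B3LYP-D3(BJ)/def2-SVP and at ωB97M-V/def2-TZVP.

How often such an estimate holds was counted on some computed cases of the class; for further cases it may hold less often.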